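Notes to self on one forecast and how it compared with the calculation. What the forecaster could see: the two reactants, `N[C:5](=O)[CH2:3][C:2](O)=[O:4]` and water `[OH2:6]`, the single product `N[C:5](=O)[C:2](O)([OH:4])[CH2:3][OH:6]`, the list of bonds that change, and the level and medium. What it could not see: any number of the calculation, neither a distance nor an energy.

Reading the drawn structures myself. In the reactant C3 is a methylene carbon bonded to C2, the carbon of the acid group, and to C5, the carbon of the amide group. In the product C5 is bonded to C2, and C3 carries the oxygen O6 of the water. So C2-C5 forms, C3-O6 forms and O4-H6 forms, while C3-C5 breaks and O6-H6 breaks. C2-O4 drops to a single bond. In the product C2 bears two hydroxyl groups.

Now the forecast. The forecaster pictured the step as a shift of the amide group to the neighbouring carbon, coupled to the splitting of a water molecule. It reasoned that the migrating carbon is electron poor, and that the receiving carbon would become electrophilic only as O4 takes up the proton. The forecaster thought that the water would sit in a badly aligned arrangement of roughly four centres, and that such additions should be costly in the gas phase. The carbon shift on top was expected to push the barrier up further. The forecaster argued that the skeleton would have to rearrange before any bonding gain arrives, so the transition state should be late. From that it expected the bond from C3 to the water oxygen to be well advanced, and it expected the water hydrogen to be largely handed over to O4 with a stretched O6-H6 bond.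

Then what the calculation gives, geometry first. In the saddle-point structure the reacting atoms form a ring of six atoms, and it shows C2-C5 at 1.81 Å and C3-O6 at 2.05 Å and O4-H6 at 1.70 Å and C3-C5 at 2.32 Å and O6-H6 at 1.01 Å at the transition state. A note on terms: by bond order is meant the Wiberg bond order in the IAO basis, by charge the IAO charge, at B3LYP-D3(BJ)/def2-SVP on the data set's geometries. The two bonds at the migrating carbon come next: C3-C5 stands at 82% of its change in bond order at the transition state, and C2-C5 stands at 59% of its change in bond order. On the water side, C3-O6 stands at 35% of its change in bond order, and O6-H6 stands at 20% of its change in bond order. For the proton's new bond, O4-H6 stands at 18% of its change in bond order. Over the whole set, on average the several forming and breaking bonds stand at 43% of their change in bond order. The carbonyl of the acid group shows a bond order of 1.25 for C2-O4. The charges give O4 with a charge of -0.68 e and H6 with a charge of 0.35 e.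

Now the energies, and the convention for them: energies are given in electronic energy at B3LYP-D3/TZVP in the gas phase, unless something else is named, and a barrier is counted from the separate reactants, each as the data set optimised it on its own. The saddle point and the energies, at B3LYP-D3/TZVP, come from the RGD1 data set, which assigned the saddle point to this reaction with a trained classifier and reports no path followed from it at a DFT level; ours, on the data set's geometries, are the bond orders and charges, at B3LYP-D3(BJ)/def2-SVP. For the forward direction the calculation gives a 78.8 kcal/mol barrier in electronic energy at B3LYP-D3/TZVP in the gas phase (above the separate reactants, each as the data set optimised it on its own). Between the two sides it gives a reaction energy in electronic energy at B3LYP-D3/TZVP in the gas phase (between the molecules of the two sides, each as the data set optimised it on its own) that comes to 14.0 kcal/mol. For the way back it gives a reverse barrier in electronic energy at B3LYP-D3/TZVP in the gas phase (above the product as the data set optimised it on its own) that comes to 64.8 kcal/mol.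

The verdicts, item by item. On the barrier: the blind forecast of 68.0 kcal/mol for the barrier in electronic energy at B3LYP-D3/TZVP in the gas phase (above the separate reactants, each as the data set optimised it on its own) lies 10.8 kcal/mol under the calculated value. On the position of the saddle point: the blind forecast that the transition state would be late does not hold: this is a central transition state. On the new carbon-oxygen bond: the blind forecast of 1.75 Å for C3-O6 at the transition state is 0.30 Å shorter than the calculated value. On the bond inside the water: the forecast of 1.25 Å for O6-H6 is 0.24 Å longer than the calculated value.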